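`CC(C)[S@:4](=O)[O:9][CH2:7][CH:1]=[CH2:3]`

S4 carries an isopropyl group and a doubly bonded oxygen, and O9 links S4 to the methylene carbon C7. C7 is joined to C1, whose double bond runs to the terminal methylene carbon C3. The chain bears no substituent: C3 and C7 each carry two hydrogens, and C1 carries one. The step as drawn is `CC(C)[S@:4](=O)[O:9][CH2:7][CH:1]=[CH2:3]>>CC(C)[S:4](=O)([CH2:3][CH:1]=[CH2:7])=[O:9]`.

The step drawn here, read from left to right, is a [2,3] rearrangement of an allyl sulfinate to an allyl sulfone.

What stands on the right? S4 carries two doubly bonded oxygens, one of them O9, and two carbons: that of the isopropyl group and C3.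

Which sigma bonds are new, and which are gone? C3-S4 is the new bond, and C7-O9 breaks. C3 and C7 are the two ends of the chain, with C1 between them.

What becomes of the remaining bonds at these atoms? C3-C1 drops to a single bond, C1-C7 rises to a double bond, and O9-S4 rises to a double bond.

Electronic energies in the gas phase are used throughout; both levels are run on one set of geometries, from B3LYP-D3(BJ)/def2-SVP; reaction energies are differences between the reactant and the product, each at its lowest located minimum. From B3LYP-D3(BJ)/def2-SVP to B3LYP-D3(BJ)/def2-TZVP this step's reaction energy goes from 2.0 kcal/mol to -11.8 kcal/mol; the shift is -13.8 kcal/mol; the reaction energy's sign turns between the two levels. For this class (98 counted steps), the shift has a median of -14.5 kcal/mol, eight of ten from -15.4 kcal/mol to -12.7 kcal/mol; this step is among those counted and lies inside that span. Given a further step of the class, the reaction energy at B3LYP-D3(BJ)/def2-TZVP is estimated as the one at B3LYP-D3(BJ)/def2-SVP less 14.5 kcal/mol, allowing 1.8 kcal/mol, as far as that span reaches from the median; it is the shift's spread that the margin measures: how near either level comes to the true value is another matter. This step by the rule: 2.0 kcal/mol less 14.5 kcal/mol comes to -12.5 kcal/mol; the calculation at B3LYP-D3(BJ)/def2-TZVP has -11.8 kcal/mol, 0.7 kcal/mol away, inside the margin; the rule aside, 13.8 kcal/mol separates the value at B3LYP-D3(BJ)/def2-SVP from the value at B3LYP-D3(BJ)/def2-TZVP.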